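Bonds to make and break, read off `C/[CH:8]=[CH:4]/[CH2:7][SiH2:6]c1ccc([N+](=O)[O-])cc1>>C[C@H:8]([CH:4]=[CH2:7])[SiH2:6]c1ccc([N+](=O)[O-])cc1`: Si6-C8 forms and Si6-C7 breaks. As drawn, from left to right, this step is a 1,3-silyl shift of an allylsilane. The carbon frame shifts with them: C7-C4 rises to a double bond and C4-C8 drops to a single bond.

Which groups stand on the reacting atoms? Si6 carries two hydrogens and a benzene ring with a nitro group para to silicon. C7 is a methylene end joined to C4. C8 bears a methyl group and one hydrogen, so the new bond reaches the substituted end of the frame.

What distances separate Si6 from its two carbons on the way across? The reactant has an Si6-C7 distance of 1.90 Å at the reactant end of the path, and the product has an Si6-C8 distance of 1.91 Å at the product end of the path. In the optimised structure of the saddle, the calculation locates 2.28 Å for Si6-C8 and 2.33 Å for Si6-C7 at the transition state.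

Have the two bonds travelled equally far by then? The bond orders are of Wiberg's kind, in the IAO basis and the charges are IAO charges, at B3LYP-D3(BJ)/def2-SVP. Si6-C8 has covered 32% of the way to its product bond order at the transition state, while Si6-C7 has covered 72% of the way to its product bond order. Si6-C7 is further along than Si6-C8 at the transition state.

Where does this structure lie between the two ends? On average the two forming and breaking bonds stand at 52% of their change in bond order at the transition state, and the transition state is central. In how many stages do the bonds change? Along the path the bonds change in one stage.

And the two carbon-carbon bonds of the frame, C7-C4 and C4-C8? The transition state has a bond order of 1.28 for C7-C4 at the transition state and a bond order of 1.29 for C4-C8.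

What becomes of the charge on silicon and on the carbon that receives it? For silicon, the reactant has 0.78 e on Si6 at the reactant end of the path and the transition state has 0.86 e on Si6 at the transition state. The same comparison for the receiving carbon places -0.14 e on C8 at the reactant end of the path beside -0.26 e on C8 at the transition state.

How high is the climb to this saddle? What follows is free energy (low modes after Grimme, 1 atm) at ωB97M-V/def2-TZVP on geometries from B3LYP-D3(BJ)/def2-SVP in the gas phase wherever nothing else is named, with each barrier counted from the minimum at the reactant end of the path. The calculation gives a barrier in free energy (low modes after Grimme, 1 atm) above the minimum at the reactant end of the path at ωB97M-V/def2-TZVP//B3LYP-D3(BJ)/def2-SVP in the gas phase that comes to 45.2 kcal/mol.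

Where does the step end? Its two ends are separated by a 3.3 kcal/mol reaction energy in free energy (low modes after Grimme, 1 atm) between the minima at the two ends of the path at ωB97M-V/def2-TZVP//B3LYP-D3(BJ)/def2-SVP in the gas phase.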